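Look at the reaction on the board: `Fc1c(F)c(F)c([C:3]#[N+:7][CH2-:8])c(F)c1F.c1coc([C:1]#[N:2])n1>>Fc1c(F)c(F)c([C:3]2=[N:7][CH2:8][N:2]=[C:1]2c2ncco2)c(F)c1F`. Start with the groups. C3 carries a pentafluorophenyl ring and is joined to N7, and N7 is joined to C8, a methylene end. On the other molecule, C1 carries an oxazole ring and is triply bonded to the terminal N2. Partner A is `[CH2-:8][N+:7]#[C:3]c1c(F)c(F)c(F)c(F)c1F`, which bears C3, N7 and C8, and partner B is `[N:2]#[C:1]c1ncco1`, which bears C1 and N2.

As drawn, from left to right, this step is a 1,3-dipolar cycloaddition of a nitrile ylide to a cyano group.

What has to happen? You join the two ends of partner A to the two atoms of the cyano group: C3-C1 forms and C8-N2 forms, and the product carries a new five-membered ring. Nothing in the drawing breaks, though C1-N2 and C3-N7 are each triple on the left and double on the right. Do the bonds change in one stage along the path? Which partner hands over electrons, and what does bending each one into shape cost?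

Take the geometry of the transition state. The saddle point has 2.24 Å for C3-C1 and 2.49 Å for C8-N2 at the transition state. For comparison, the closed ring has C3-C1 measuring 1.50 Å at the product end of the path and C8-N2 measuring 1.45 Å.

Now you need a yardstick: the bond orders are of Wiberg's kind, in the IAO basis and the charges are IAO charges, at B3LYP-D3(BJ)/def2-SVP. How far have the new bonds come? The saddle point carries a bond order of 0.26 for C3-C1 at the transition state and a bond order of 0.18 for C8-N2. C3-C1 has covered 25% of the way to its product bond order, and C8-N2 has covered 17% of the way to its product bond order. Inside the partners, the same point has a bond order of 2.56 for C1-N2 and a bond order of 1.56 for C8-N7. Where does that place it? This is an early transition state, and along the path the bonds change in one stage.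

Who gives the electrons? Partner A has given up 0.20 e of charge at the transition state, and partner B has taken up 0.20 e of charge at the transition state. Among the frontier orbitals, the gap from the HOMO of partner A to the LUMO of partner B at B3LYP-D3(BJ)/def2-SVP, 3.9 eV, is smaller than the gap from the HOMO of partner B to the LUMO of partner A at B3LYP-D3(BJ)/def2-SVP, 5.5 eV.

How high is the climb? The level is ωB97M-V/def2-TZVP//B3LYP-D3(BJ)/def2-SVP in the gas phase, the energies are given in electronic energy and a barrier is counted from the separated molecules, unless something else is named. The calculation gives a 2.2 kcal/mol barrier at ωB97M-V/def2-TZVP//B3LYP-D3(BJ)/def2-SVP in the gas phase, in electronic energy, above the separated molecules.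

And the cost of bending? The electronic distortion energy of partner B at B3LYP-D3(BJ)/def2-SVP in the gas phase, 8.1 kcal/mol, is smaller than that of partner A, 9.6 kcal/mol. Against that stands an electronic interaction energy of -18.3 kcal/mol between the two distorted partners at the transition state at B3LYP-D3(BJ)/def2-SVP in the gas phase.

Where does the step end? You arrive at a reaction energy of -70.9 kcal/mol at ωB97M-V/def2-TZVP//B3LYP-D3(BJ)/def2-SVP in the gas phase, in electronic energy, between the separate, relaxed molecules of the two sides.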